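`Cl[c:7]1o[cH:9][cH:4][cH:5]1.CC(=O)OC[CH:6]=[O:3]`

When only the group on C6 changes, what else changes along with the barrier?

What do the four members share? Each is the same addition of a furan ring to an aldehyde, drawn here for the acetoxymethyl member: `Cl[c:7]1o[cH:9][cH:4][cH:5]1.CC(=O)OC[CH:6]=[O:3]>>CC(=O)OC[C@H:6]1[C@:7]2(Cl)O[C@@H:9]([CH:4]=[CH:5]2)[O:3]1`. The diene is `Cl[c:7]1o[cH:9][cH:4][cH:5]1` in all four. Its ring oxygen is bonded to two carbons, C7 and C9. C7 carries the chlorine and C9 carries a hydrogen. C5 and C4 complete the ring between them. The dienophile brings one carbon-oxygen double bond, C6-O3, and C6 also carries a hydrogen and the group that varies.

Which bonds change? Two bonds form, C7-C6 and C9-O3. Carbon meets carbon at the chlorine-bearing end of the diene, and the aldehyde oxygen meets the other end. In the same step, C6-O3 drops to a single bond, C7-C5 and C4-C9 each drop to a single bond, and C5-C4 rises to a double bond. At the transition state of every member the reacting atoms form a ring of six atoms: C7, C6, O3, C9, C4 and C5. The furan oxygen stays bonded to C7 and C9 and ends up as a bridge between them, as the drawn product `CC(=O)OC[C@@H:6]1[O:3][C@@H:9]2[CH:4]=[CH:5][C@@:7]1(Cl)O2` has it. C9 then holds two oxygens, and C7 keeps its chlorine.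

What differs from member to member? The dienophile is `CC(=O)OC[CH:6]=[O:3]` in the acetoxymethyl member, `[O:3]=[CH:6]C(F)F` in the difluoromethyl member, `COC([CH:6]=[O:3])OC` in the dimethoxymethyl member and `[O:3]=[CH:6]C1OCCO1` in the 1,3-dioxolan-2-yl member. Every group is bound to C6 through a carbon with four single bonds. That carbon stands outside the ring of reacting atoms, one bond from C6 and two bonds from O3. The difference lies in what that carbon holds. In the acetoxymethyl member it holds two hydrogens and one oxygen, and that oxygen belongs to an ester group. In the difluoromethyl member it holds one hydrogen and two fluorines. In the dimethoxymethyl and 1,3-dioxolan-2-yl members it holds one hydrogen and two oxygens. These two form a pair as drawn, with one difference between them: the dimethoxymethyl member has a separate methyl on each oxygen, whereas the 1,3-dioxolan-2-yl member has its two oxygens joined through two carbons into a five-membered ring.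

How high is the climb for each of them? The setting, unless another is named: electronic energy, ωB97M-V/def2-TZVP//B3LYP-D3(BJ)/def2-SVP, the gas phase, with a barrier measured from the separated molecules. In the calculation, in rising order of the barrier in electronic energy above the separated molecules at ωB97M-V/def2-TZVP//B3LYP-D3(BJ)/def2-SVP in the gas phase: the 1,3-dioxolan-2-yl member, 17.7 kcal/mol, and the difluoromethyl member, 18.4 kcal/mol, about the same; the acetoxymethyl member, 21.0 kcal/mol, and the dimethoxymethyl member, 21.4 kcal/mol, about the same. The four computed barriers cover a range of 3.7 kcal/mol between the lowest and the highest value of the barrier in electronic energy above the separated molecules at ωB97M-V/def2-TZVP//B3LYP-D3(BJ)/def2-SVP in the gas phase in the series.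

Where on the path do the four transition states stand, and how far have the new bonds come there? Bond orders are Wiberg bond orders in the IAO basis, at B3LYP-D3(BJ)/def2-SVP. The transition state is central in all four members. For the progress of the bonds, on average the two forming bonds stand at 50% of their change in bond order at the transition state of the difluoromethyl member, and on average the two forming bonds stand at 50% of their change in bond order at the transition state of the acetoxymethyl member. Of the other two, on average the two forming bonds stand at 50% of their change in bond order at the transition state of the 1,3-dioxolan-2-yl member, and on average the two forming bonds stand at 50% of their change in bond order at the transition state of the dimethoxymethyl member.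

An average covers two bonds at once, so each bond now gets its own question. How long is the new carbon-carbon bond at the saddle point? In the optimised structures, in rising order of the length of C7-C6 at the transition state: the 1,3-dioxolan-2-yl member, 1.84 Å; the difluoromethyl member, 1.89 Å, and the acetoxymethyl member, 1.91 Å, and the dimethoxymethyl member, 1.91 Å, about the same.

And the new carbon-oxygen bond, at the same point on the path? Its distances come out like this: in rising order of the length of C9-O3 at the transition state: the dimethoxymethyl member, 1.99 Å, and the acetoxymethyl member, 2.00 Å, and the difluoromethyl member, 2.01 Å, about the same; the 1,3-dioxolan-2-yl member, 2.07 Å.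

How evenly do the two bonds change within each member? That quantity is a single number for each transition state: in rising order of the synchronicity at the transition state: the 1,3-dioxolan-2-yl member, 0.74; the difluoromethyl member, 0.80, and the acetoxymethyl member, 0.81, and the dimethoxymethyl member, 0.82, about the same.

Within the 1,3-dioxolan-2-yl member, which of the two bonds has come further? Here the calculation names one: C7-C6 is further along than C9-O3 at the transition state of the 1,3-dioxolan-2-yl member.

One quantity remains, and it belongs to the two ends of the reaction and has nothing to do with the saddle point. How much energy separates the relaxed molecules of the two sides? For the whole reaction, the computed result is this: in rising order of the reaction energy in electronic energy between the separate, relaxed molecules of the two sides at ωB97M-V/def2-TZVP//B3LYP-D3(BJ)/def2-SVP in the gas phase: the difluoromethyl member, -5.2 kcal/mol, and the 1,3-dioxolan-2-yl member, -5.0 kcal/mol, about the same; the acetoxymethyl member, -3.3 kcal/mol; the dimethoxymethyl member, -2.2 kcal/mol.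

Does the reaction energy go along with the barrier here?

Among the four members, in every pair that differs in both, the lower barrier in electronic energy above the separated molecules at ωB97M-V/def2-TZVP//B3LYP-D3(BJ)/def2-SVP in the gas phase goes with the lower reaction energy between the separate, relaxed molecules of the two sides.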